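In `NC(O)([C:1](O)=[O:7])[C:2](N)([OH:9])[CH3:8]>>NC(O)([C:1](O)([OH:7])[CH3:8])[C:2](N)=[O:9]`, the bonds to be made are C1-C8 and O7-H9, and the bonds to be broken are C8-C2 and O9-H9. This step is classed by the bonds that change in it: a carbon-carbon bond forms, a hydrogen-oxygen bond forms, a carbon-carbon bond breaks, a hydrogen-oxygen bond breaks, a carbon-oxygen single bond becomes a double bond and a carbon-oxygen double bond becomes a single bond; the other members are steps that start from one molecule, taken from two public data sets and computed anew, that share this pattern. For the class it counts which bonds change and which of them share an atom, nothing else in the molecule; no member has more than 10 non-hydrogen atoms. The reactant is an open-chain carboxylic acid of four carbons: the chain runs from the acid carbon C1 through an unlabelled carbon to C2 and ends in the methyl carbon C8. The unlabelled carbon bears an amino group and a hydroxyl group. C1 carries a hydroxyl group beside its double bond to O7. C2 carries an amino group, the methyl group and a hydroxyl group of its own, with oxygen O9 and hydrogen H9. Two atoms change partner in the same step: the methyl carbon C8 passes from C2 to C1, and H9 passes from O9 to O7. C2-O9 rises to a double bond, and C1-O7 drops to a single bond. At the saddle point the reacting atoms C1, C8, C2, O9, H9 and O7 form a ring of six atoms. The product is an amide with a carbon that bears two hydroxyl groups: C2 is now the amide carbon, with O9 as its carbonyl oxygen, and C1 now bears the methyl group and the new hydroxyl group O7-H9 beside its original one. Electronic energies in the gas phase, barriers from the minimum at the reactant end of the path; both levels on geometries from B3LYP-D3(BJ)/def2-SVP. At M06-2X/def2-TZVP this step's barrier is 61.4 kcal/mol, at ωB97M-V/def2-TZVP 60.9 kcal/mol: a move by -0.5 kcal/mol. The 178 steps of its class computed alike show +0.4 kcal/mol in the median for that change, eight of ten between -0.5 kcal/mol and +2.2 kcal/mol: this step lies at the lower edge of that span. The class's median move is small, +0.4 kcal/mol, so it is the allowance that counts; for a next step of this class computed alike, add the class's median to its barrier at M06-2X/def2-TZVP and allow 1.8 kcal/mol either way for the barrier at ωB97M-V/def2-TZVP: of the steps counted, eight of ten or more bear that out. If nothing is added, this step's barrier at M06-2X/def2-TZVP is 0.5 kcal/mol off the one at ωB97M-V/def2-TZVP; the class's median added gives a sum of 61.8 kcal/mol, 0.9 kcal/mol away: within the allowance; here the barrier at M06-2X/def2-TZVP taken as it is lies nearer than the sum. This step is one of the 178 steps counted.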